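For the step `C[C@@H]1CCCC[C@H]1NC(=O)C1CCN(c2nnc(-n3nccc3C[OH:9])s2)CC1.CC(C)[C:1](=O)[n+:6]1ccc(N2CCCC2)cc1.CC(C)[C:5](=O)[O-:8]>>CC(C)[C:1](=O)[O:9]Cc1ccnn1-c1nnc(N2CCC(C(=O)N[C@@H]3CCCC[C@H]3C)CC2)s1.CC(C)[C:5](=O)[OH:8].c1c[n:6]ccc1N1CCCC1`, which bonds change, what does the transition state look like, and how large is the barrier?

O9-C1 and H9-O8 have to form, while C1-N6 and O9-H9 have to break. The drawing shows an acyl transfer from an acyl pyridinium ion to an alcohol, with a carboxylate taking the proton.

Next come the groups on and beside the reacting atoms. C1 is the carbonyl carbon of the isobutyryl pyrrolidinopyridinium. Its neighbours are an isopropyl group, a doubly bonded oxygen and N6. N6 belongs to a six-membered ring and bears the formal positive charge, and a pyrrolidine ring stands on the ring carbon opposite N6. O9 is the hydroxyl oxygen of the substrate and carries H9. O9 is bound to a methylene group, which stands on a five-membered ring with two adjacent nitrogens. The ring nitrogen next to that carbon carries a second five-membered ring, which holds sulfur and two nitrogens. O8 bears the formal negative charge of the isobutyrate, and its neighbour C5 is the carboxylate carbon, which also carries an isopropyl group.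

In the products, O9 carries the isobutyryl group as an ester, O8 carries the former H9 in isobutyric acid, and N6 is the neutral nitrogen of the pyridine ring.

What is open at the transition state? How long are O9-C1 and C1-N6, and where does H9 stand between O9 and O8?

The calculation places lengths of 1.97 Å for O9-C1 and 1.27 Å for H9-O8 and 1.52 Å for C1-N6 and 1.15 Å for O9-H9 in the transition state. In the reactant, the bonds that break show C1-N6 measuring 1.46 Å at the reactant end of the path and O9-H9 measuring 1.00 Å at the path's reactant end. In the product, the bonds that form show O9-C1 measuring 1.36 Å at the path's end and H9-O8 measuring 0.98 Å at the path's end.

The Wiberg bond orders were computed with GFN2-xTB. What do these orders say of each bond at the transition state? The bonds that form carry O9-C1 with a bond order of 0.30 at the saddle point and H9-O8 with a bond order of 0.36. The bonds that break carry C1-N6 with a bond order of 0.84 and O9-H9 with a bond order of 0.46. On the isobutyrate, the optimised structure has C5-O8 with a bond order of 1.36.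

How large is the barrier, and where does the step finish in energy?

The neural network potential OrbMol v2 produced both energies and geometries. The potential stands in for ωB97M-V with def2-TZVPD. Every electronic energy holds a correction from a small network trained on similar steps at the potential's target DFT level. For the energies, values are gas-phase electronic energy, measured from the starting minimum; at the start of the path the molecules lie together as a single complex. The step has a barrier of 7.8 kcal/mol. It closes with an energy of reaction of -13.9 kcal/mol between the two end minima, the products lying together as one complex. The start is one located arrangement of the partners, in one conformer, which need not be the lowest. Electronic energies include no zero-point energy, while a hydrogen moves in this step. At the end of this path the pyridine has left the carbon; a shallow tetrahedral adduct on the way is not ruled out at the reference level.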